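`[H]/N=[C:9](\[NH-:4])[N@@+:5](C)(N)[CH:2]=C`

N4-C2 forms and N5-C2 breaks in this reaction: `[H]/N=[C:9](\[NH-:4])[N@@+:5](C)(N)[CH:2]=C>>[H]/N=[C:9](\[NH:4][CH:2]=C)[N:5](C)N`. A class here gathers steps in which the same bonds change; in this step a carbon-nitrogen bond forms and a carbon-nitrogen bond breaks; its fellow members are steps that start from one molecule, from two public data sets, recomputed here. The sorting looks at the changing bonds and at which of them share an atom, at nothing beyond in the molecule; the members hold up to 9 non-hydrogen atoms.

What do you have on the left? You have one neutral molecule that carries two formal charges. N5 is a quaternary nitrogen with a formal plus charge, and it bears four groups: a methyl group, an amino group, a vinyl group through C2, and C9. N4 has one hydrogen and a formal minus charge, and it stands on the same C9. What else sits on C9? An imine nitrogen with its hydrogen, joined to C9 by a double bond. C2 carries one hydrogen and its double bond to a terminal methylene carbon. At the saddle point the reacting atoms N4, C2, N5 and C9 make up a ring of four atoms. And what is new in the product? The vinyl group now stands on N4, which bears its hydrogen, C9 and C2 and carries no formal charge, while N5 is a neutral nitrogen with its methyl group, its amino group and C9.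

The two barriers are taken from the minimum at the reactant end of the path; one level serves throughout, B3LYP-D3(BJ)/def2-SVP, for geometries and harmonic frequencies too; free energies are for an ideal gas at 1 atm, 298.15 K; in this class one molecule passes through the saddle point. The Gibbs free energy of activation is the electronic barrier plus the changes in zero-point energy and thermal enthalpy, plus the entropy term, which is minus the temperature times the change in entropy. This step's barrier goes from 31.4 kcal/mol in electronic energy to 30.5 kcal/mol in free energy: by -0.9 kcal/mol. Over 49 counted steps of the class: a median correction of -1.8 kcal/mol, -3.2 kcal/mol to -1.0 kcal/mol for four in five; this step's correction lies over that range. An estimate for a further step of the class: its electronic barrier with 1.8 kcal/mol taken off, give or take 1.4 kcal/mol; at least four counted steps in five bear that out. For this step the median correction gives 29.6 kcal/mol, the computed barrier 30.5 kcal/mol: a gap of 0.9 kcal/mol, inside the margin; the margin is the longer of that range's two sides from the median, so a step beyond the end nearer the median can still lie inside it.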